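What sits on the reacting atoms? The reaction as drawn is `C[C:1]1=[C:9](c2ccc(C(F)(F)F)cc2)[CH2:7][C:8](=O)[O:4][CH2:5]1>>C[C:1]([C:9](c1ccc(C(F)(F)F)cc1)=[CH2:7])=[CH2:5].O=[C:8]=[O:4]`. C1 carries a methyl group, and C9 carries a phenyl ring with a trifluoromethyl group para to the point of attachment. C1 and C9 share the ring double bond. C7 and C5 are methylene carbons, C7 next to C9 and C5 next to C1. C8 is the carbonyl carbon of an ester group, and O4 is the ester oxygen in the ring, tied to C5. Besides the phenyl ring, the reactant holds one six-membered ring, closed through C1, C9, C7, C8, O4 and C5.

Which fragment leaves the ring? C8, its carbonyl oxygen and O4 are the three atoms of carbon dioxide, `O=[C:8]=[O:4]`. To free them, two bonds must break: C7-C8 and C5-O4. O4-C8 rises to a double bond, and C8 keeps its carbonyl oxygen.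

What becomes of the four carbons left behind? C7-C9 rises to a double bond and C1-C5 rises to a double bond, while C9-C1 drops to a single bond. The product is the diene `[CH2:5]=[C:1](C)[C:9](=[CH2:7])c1ccc(C(F)(F)F)cc1`, with methylene ends at C7 and C5, the methyl group still on C1 and the aryl ring still on C9.

Does any new connection form? No: each pair of atoms that ends up double-bonded is already joined in the reactant. Every bond of the ring changes, and all six changes belong to the same step. The bonds to the methyl group and to the aryl ring stay as drawn.

How high is the saddle point that connects these structures?

No structure was relaxed in a solvent: each number there rests on single points at the gas-phase geometries and is set against the gas phase; energies are electronic, at B3LYP-D3(BJ)/def2-SVP, the barrier counted from the minimum at the reactant end of the path; 0.5 kcal/mol or less counts as about the same.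

The calculation finds a barrier of 38.2 kcal/mol in the gas phase.

In acetonitrile the conductor-like model lowers the barrier by 2.1 kcal/mol and SMD lowers it by 1.2 kcal/mol.

In toluene the conductor-like model lowers the barrier by 1.0 kcal/mol and SMD lowers it by 0.1 kcal/mol: the second counts as about the same as in the gas phase.

Acetonitrile leaves the barrier 1.1 kcal/mol below where toluene leaves it, both in the conductor-like model.

The charges are IAO charges.

The labelled atoms are the ring atoms C1, C9, C7, C8, O4 and C5 as drawn, and at them C7-C8 and C5-O4 break, C7-C9, C1-C5 and O4-C8 rise to double bonds, and C9-C1 drops to a single bond.

At the transition state the labelled atoms bear 0.27 e more charge, signs aside, than at the reactant end of the path.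

In every 100 steps computed alike whose labelled atoms bear over 0.10 e more charge, signs aside, at the transition state, acetonitrile in the conductor-like model lowers the barrier in 64, raises it in 16 and leaves it about the same in 20: this step belongs to the 64 with the lower barrier; in SMD acetonitrile lowers this step's barrier.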